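`C1[CH:9]=[CH:3][CH:6]=[CH:7]1.O=C(C(F)(F)F)[CH:1]=[CH2:5]`

Two bonds have to be made: C9-C5 forms and C7-C1 forms. No bond has to be broken outright. Inside the diene `C1[CH:9]=[CH:3][CH:6]=[CH:7]1`, C9-C3 drops to a single bond and C6-C7 drops to a single bond, while C3-C6 rises to a double bond. In the partner `O=C(C(F)(F)F)[CH:1]=[CH2:5]`, C5-C1 drops to a single bond.

What comes out of these changes? C1 carries the trifluoroacetyl group and C5 is the methylene end of the alkene. The methylene group of the diene already links C9 and C7, so the two new bonds close a bicyclic skeleton, `O=C([C@@H]1C[C@H]2C=C[C@@H]1C2)C(F)(F)F`.

What does the saddle point look like? The reacting atoms form a ring of six atoms there, the approach is exo, and the enone is s-cis. This structure and the minima on both sides of it were optimised at B3LYP-D3(BJ)/def2-SVP.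

How high is the barrier at the geometry's own level? A convention comes in here: unless something else is named, an energy here is an electronic energy at B3LYP-D3(BJ)/def2-SVP in the gas phase, and a barrier is counted from the separated molecules. The climb to the saddle point comes out as a barrier of 2.3 kcal/mol in electronic energy above the separated molecules at B3LYP-D3(BJ)/def2-SVP in the gas phase. Across the whole step the calculation finds a reaction energy in electronic energy between the separate, relaxed molecules of the two sides at B3LYP-D3(BJ)/def2-SVP in the gas phase that comes to -29.2 kcal/mol.

What does a single point with the same basis set and without the dispersion term give? The answer is a barrier of 11.5 kcal/mol in electronic energy above the separated molecules at B3LYP/def2-SVP//B3LYP-D3(BJ)/def2-SVP in the gas phase. As for the shift, set against B3LYP-D3(BJ)/def2-SVP, B3LYP/def2-SVP//B3LYP-D3(BJ)/def2-SVP raises the barrier, counted from the separated molecules, by 9.2 kcal/mol, both in electronic energy in the gas phase.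

And the other basis set under that functional? Here the energies yield a barrier of 10.7 kcal/mol in electronic energy above the separated molecules at B3LYP/6-31G(d)//B3LYP-D3(BJ)/def2-SVP in the gas phase. In this case, set against B3LYP-D3(BJ)/def2-SVP, B3LYP/6-31G(d)//B3LYP-D3(BJ)/def2-SVP raises the barrier, counted from the separated molecules, by 8.4 kcal/mol, both in electronic energy in the gas phase.

Two range-separated levels remain. What does the one of them with built-in dispersion and a triple-zeta Pople basis give? The single points leave a barrier of 8.2 kcal/mol in electronic energy above the separated molecules at ωB97X-D/6-311+G(d,p)//B3LYP-D3(BJ)/def2-SVP in the gas phase, and the step as a whole has a reaction energy in electronic energy between the separate, relaxed molecules of the two sides at ωB97X-D/6-311+G(d,p)//B3LYP-D3(BJ)/def2-SVP in the gas phase that comes to -31.4 kcal/mol. For the barrier, set against B3LYP-D3(BJ)/def2-SVP, ωB97X-D/6-311+G(d,p)//B3LYP-D3(BJ)/def2-SVP raises the barrier, counted from the separated molecules, by 6.0 kcal/mol, both in electronic energy in the gas phase.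

What does the remaining level say? Its single points come to a barrier of 9.1 kcal/mol in electronic energy above the separated molecules at ωB97M-V/def2-TZVP//B3LYP-D3(BJ)/def2-SVP in the gas phase. The products lie at a reaction energy in electronic energy between the separate, relaxed molecules of the two sides at ωB97M-V/def2-TZVP//B3LYP-D3(BJ)/def2-SVP in the gas phase that comes to -31.2 kcal/mol. Finally, set against B3LYP-D3(BJ)/def2-SVP, ωB97M-V/def2-TZVP//B3LYP-D3(BJ)/def2-SVP raises the barrier, counted from the separated molecules, by 6.8 kcal/mol, both in electronic energy in the gas phase.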